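Notes to self on the ring contraction of `[H]/N=C1\C[C:6](C)=[N:7][N:1]=[C:9]1C` to `[H]/N=C1\C[C-:6](C)[N+:7]2=[N:1][C@:9]12C`.

Bonds that change: C9-N7 forms, and that is the only bond that is new as drawn. C6-N7 drops to a single bond and C9-N1 drops to a single bond. The bond between N7 and N1 is drawn single in the reactant and double in the product. Whole reaction for reference: `[H]/N=C1\C[C:6](C)=[N:7][N:1]=[C:9]1C>>[H]/N=C1\C[C-:6](C)[N+:7]2=[N:1][C@:9]12C`.

Reading the structures. The reactant is a six-membered ring holding the two neighbouring nitrogens N7 and N1, each doubly bonded to a ring carbon, N7 to C6 and N1 to C9. C6 and C9 each carry a methyl group. Next to C9 sits the ring carbon with the exocyclic imine, and a methylene links that carbon back to C6. N7 and C9 are both attached to N1, so joining them closes a ring of three atoms: C9, N1, N7. The reacting atoms at the transition state form this same ring of three. What remains of the old ring is a five-membered ring that shares the C9-N7 edge with the small one. In the product as drawn, N7 has a formal positive charge, C6 a formal negative charge, and C9 has become a stereocentre with four single bonds.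

Questions for the walk along the path. How many stages does the path have? How long is C9-N7 in the middle of the stretch where the bonds change, and what does the energy stand at there? Where on that stretch does the transition state sit? How high is the barrier? What is left of the climb at the end of the stretch?

Conventions, so I do not mix things up when I come back to this: bond orders are Wiberg bond orders in the IAO basis; energies are given in electronic energy at B3LYP-D3(BJ)/def2-SVP in the gas phase, unless something else is named, and a barrier is counted from the minimum at the reactant end of the path.

On the number of stages, the path has a single stage.

Now the midpoint, with an eye on the gap between C9 and N7 across the ring. According to the calculation, 50% into the stretch of the path in which the bonds change, the electronic energy at B3LYP-D3(BJ)/def2-SVP in the gas phase stands at 64.6 kcal/mol above the minimum at the reactant end of the path; C9-N7 is 1.89 Å long (bond order 0.37). As a marker of progress for the new bond, C9-N7 is half changed at 57% of the stretch of the path in which the bonds change.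

Next thing to locate is the top. The calculation finds that the transition state lies at 81% of that stretch, and judged by how far the bond changes have come, the transition state is late.

For the height of the top, the calculation gives a barrier of 74.0 kcal/mol in electronic energy above the minimum at the reactant end of the path at B3LYP-D3(BJ)/def2-SVP in the gas phase. Energies redone on the same geometries give a barrier of 74.9 kcal/mol in electronic energy above the minimum at the reactant end of the path at ωB97M-V/def2-TZVP//B3LYP-D3(BJ)/def2-SVP in the gas phase.

Then the product end of the stretch, where the thing to check is the three-membered ring and the energy that goes with it. The calculation finds that 100% into the stretch of the path in which the bonds change, the electronic energy at B3LYP-D3(BJ)/def2-SVP in the gas phase stands at 72.6 kcal/mol above the minimum at the reactant end of the path; C9-N7 is 1.48 Å long (bond order 0.83).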